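The forecaster thought of a dipole closing onto a terminal alkene to make a ring. I start where it started, with the drawn structures. Partner A is `[CH:9]#[N+:2][NH-:6]`, which bears N2, N6 and C9, and partner B is `[CH2:1]=[CH:4]CCC`, which bears C1 and C4. The whole change is `[CH:9]#[N+:2][NH-:6].CCC[CH:4]=[CH2:1]>>CCC[C@@H:4]1[NH:6][N:2]=[CH:9][CH2:1]1`. C9 is the carbon end of partner A and N6 is its nitrogen end. C1 is the methylene end of partner B. C4 carries the propyl chain. C9-C1 forms. N6-C4 forms. The product ring has five atoms as drawn.

Now the reasoning of the forecaster, step by step. The forecaster reasoned that the carbon end of the dipole carries the largest weight in its highest occupied orbital. It reasoned that the unsubstituted alkene carbon has the larger weight in the lowest empty orbital. The forecaster concluded that the carbon-carbon contact would be the stronger frontier interaction. The carbon-carbon distance was therefore expected to be the shorter of the two at the saddle point. The forecaster argued that the nitrogen-carbon bond should develop more slowly at a substituted carbon, and that the propyl group would push that end outward. On the energy, the forecaster pictured a very reactive dipole with a small frontier gap to a simple alkene, so it expected a low electronic barrier. It reasoned that free-energy corrections for a tightening saddle point should add to that, counted from the complex. The forecaster judged that both new bonds would still be much longer than in the product, and that both molecules would be only slightly distorted. From that it expected an early saddle point.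

I commit to that and turn to the optimised geometry. The reacting atoms form a ring of five atoms there. I take the carbon-carbon contact and find C9-C1 at 2.28 Å at the transition state. On this distance, the forecast of 2.15 Å for C9-C1 is 0.13 Å shorter than the calculated value and counts as a hit. Next the nitrogen end, where the saddle point has N6-C4 at 2.46 Å. The forecast of 2.40 Å for N6-C4 is 0.06 Å shorter than the calculated value and counts as a hit.

How far have the bonds come? A convention is needed here: by bond order is meant the Wiberg bond order in the IAO basis, by charge the IAO charge, at B3LYP-D3(BJ)/def2-SVP. With that fixed, C9-C1 has covered 27% of the way to its product bond order at the transition state, and N6-C4 has covered 21% of the way to its product bond order. On average the two forming bonds stand at 24% of their change in bond order. As for the position on the path, the blind forecast that the transition state would be early holds: this is an early transition state.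

Now the height. Another convention comes in: energies are given in free energy (low modes after Grimme, 1 M) at ωB97M-V/def2-TZVP//B3LYP-D3(BJ)/def2-SVP in the gas phase, unless something else is named, and a barrier is counted from the complex of the two partners. The climb comes out as a barrier of 14.2 kcal/mol in free energy (low modes after Grimme, 1 M) above the complex of the two partners at ωB97M-V/def2-TZVP//B3LYP-D3(BJ)/def2-SVP in the gas phase. For the height itself: the blind forecast of 12.0 kcal/mol for the barrier in free energy (low modes after Grimme, 1 M) above the complex of the two partners at ωB97M-V/def2-TZVP//B3LYP-D3(BJ)/def2-SVP in the gas phase lies 2.2 kcal/mol under the calculated value.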